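The task: follow the step `C1CC([SiH2:3][CH2:8][C:5]#[N:6])C1>>C1CC([SiH2:3][N:6]=[C:5]=[CH2:8])C1` along its path from the reactant end to the product end, and state where its transition state lies and how high its barrier stands.

The reacting atoms can be read off the drawing. The reactant holds a ring of four carbon atoms. That ring is bonded to Si3, which also carries two hydrogens and C8. C8 is a methylene carbon, and it bears the cyano group, in which C5 is triple-bonded to N6. N6 has C5 as its one neighbour in the reactant. In the product Si3 keeps the ring and its two hydrogens, and its fourth neighbour is N6. N6 is double-bonded to C5, and C5 is double-bonded to C8, which closes the chain as a methylene end. C8 and N6 are both bonded to C5 on each side of the reaction, so silicon passes from one neighbour of C5 to the other.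

As drawn, from left to right, this step is a 1,3 shift of silicon from carbon to nitrogen in alpha-silyl nitriles.

Si3-N6 forms and Si3-C8 breaks. C8-C5 gains double-bond character. C5-N6, drawn triple in the reactant, is drawn double in the product.

Two conventions apply from here on. Unless something else is named, an energy here is an electronic energy at B3LYP-D3(BJ)/def2-SVP in the gas phase and a barrier is counted from the minimum at the reactant end of the path. Charges are IAO charges and bond orders are Wiberg bond orders in the IAO basis. The path has a single stage.

Begin the walk along the path with Si3, C8 and N6: the point at 1% of the stretch of the path in which the bonds change has an electronic energy at B3LYP-D3(BJ)/def2-SVP in the gas phase of 18.4 kcal/mol above the minimum at the reactant end of the path, with 2.89 Å for Si3-N6 (bond order 0.03), 1.94 Å for Si3-C8 (0.77).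

Where does the transition state lie? The transition state comes at 42% of the stretch of the path in which the bonds change. And what do Si3-N6 and Si3-C8 show at that place? The point at 42% of the stretch of the path in which the bonds change has an electronic energy at B3LYP-D3(BJ)/def2-SVP in the gas phase of 53.9 kcal/mol above the minimum at the reactant end of the path, with 2.24 Å for Si3-N6 (bond order 0.24), 2.40 Å for Si3-C8 (0.25).

How high is the barrier? The calculation gives a barrier that comes to 53.9 kcal/mol in electronic energy above the minimum at the reactant end of the path at B3LYP-D3(BJ)/def2-SVP in the gas phase. Beside it stands a barrier that comes to 51.1 kcal/mol in electronic energy above the minimum at the reactant end of the path at ωB97M-V/def2-TZVP//B3LYP-D3(BJ)/def2-SVP in the gas phase.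

By bond order, where does this transition state stand on the way? The two forming and breaking bonds have made 50% of their change in bond order at the transition state, on average: by that measure (under 40% early, over 60% late) it is central; where it lies on the way, in per cent of the stretch, is another measure.

Look again at Si3-N6 and Si3-C8: the point at 100% of the stretch of the path in which the bonds change has an electronic energy at B3LYP-D3(BJ)/def2-SVP in the gas phase of 16.2 kcal/mol above the minimum at the reactant end of the path, with 1.80 Å for Si3-N6 (bond order 0.75), 3.38 Å for Si3-C8 (0.03).

From the point at 100% of that stretch the energy has 8.5 kcal/mol yet to fall to the minimum at the product end of the path. The step has a 7.7 kcal/mol reaction energy in electronic energy between the minima at the two ends of the path at B3LYP-D3(BJ)/def2-SVP in the gas phase.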